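The bonds to make in `CC(C)/[CH:6]=[S+:9]/[O-:7].C/[CH:3]=[CH:8]/C=O>>CC(C)[C@H:6]1[S:9][O:7][C@H:3](C)[C@H:8]1C=O` are C6-C8 and O7-C3, and those two are the only new links on the page. Alongside them, C6-S9 drops to a single bond and C8-C3 drops to a single bond. S9-O7 is drawn as a single bond on both sides of the arrow. Nothing leaves and nothing is added: every atom of the two starting materials ends up in the product.

I read the drawing the way I read any ring closure, by taking stock of each starting material. `CC(C)/[CH:6]=[S+:9]/[O-:7]` brings a chain of three atoms, C6, S9 and O7. C6 carries one hydrogen and the isopropyl group, S9 carries the formal positive charge and O7 the formal negative charge. `C/[CH:3]=[CH:8]/C=O` brings a unit of two carbons, C3 and C8, joined by a double bond drawn trans. C3 carries the methyl group and C8 carries the aldehyde group.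

Now walk round `CC(C)[C@H:6]1[S:9][O:7][C@H:3](C)[C@H:8]1C=O`: C6, S9, O7, C3, C8 and back to C6, so the product has a ring of five atoms. The carbon with the isopropyl group has bonded to the carbon with the aldehyde group, and the oxygen has bonded to the carbon with the methyl group. The isopropyl and aldehyde groups therefore stand on neighbouring ring carbons, C6 and C8, and the methyl group stands on C3, next to the ring oxygen. The formal charges are gone in the product, where S9 and O7 each have two single bonds. C6, C3 and C8 are all drawn as stereocentres.

C6-C8 and O7-C3 form in the same step. At the saddle point the reacting atoms form a ring of five atoms, and the saddle's shape is endo, with the aldehyde carbonyl group s-trans to the reacting C8-C3 double bond. How high is the climb to that saddle point?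

No structure was relaxed in a solvent: each number there rests on single points at the gas-phase geometries and is set against the gas phase; energies are electronic, at B3LYP-D3(BJ)/def2-SVP, the barrier counted from the complex of the two partners; 0.5 kcal/mol or less counts as about the same. The calculation gives a barrier of 13.7 kcal/mol in the gas phase. With the conductor-like model, acetonitrile raises the barrier by 0.3 kcal/mol; toluene raises it by 0.2 kcal/mol: both count as about the same as in the gas phase. With SMD, acetonitrile lowers the barrier by 0.2 kcal/mol; toluene lowers it by 0.1 kcal/mol: both count as about the same as in the gas phase. For each solvent the two continuum models, the conductor-like one and SMD, give barriers within 0.5 kcal/mol of each other. The charges are IAO charges. The labelled atoms are C6, S9 and O7 of `CC(C)/[CH:6]=[S+:9]/[O-:7]` and C3 and C8 of `C/[CH:3]=[CH:8]/C=O`, and at them C6-C8 and O7-C3 form while C6-S9 and C8-C3 drop to single bonds. At the transition state the labelled atoms bear 0.50 e less charge, signs aside, than at the reactant end of the path. Of every 100 steps computed alike whose labelled atoms bear over 0.10 e less charge, signs aside, at the transition state, acetonitrile in the conductor-like model lowers the barrier in 31, leaves it about the same in 36 and raises it in 33: this step is one of the 36 with about the same barrier; in SMD acetonitrile leaves this step's barrier about the same. Oxidised sulfur needs a larger basis than def2-SVP. This step's gas-phase barrier is better taken from ωB97M-V/def2-TZVP, which on the same geometries gives 21.5 kcal/mol.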